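Start with what the drawing shows, and claim nothing beyond it: `Cl[C:8]#[N+:9][O-:1].CC[C:7](C(F)F)=[O:6]>>CC[C@@:7]1(C(F)F)[O:1][N:9]=[C:8](Cl)[O:6]1`. Partner A is `[O-:1][N+:9]#[C:8]Cl`, which bears O1, C8 and N9, and partner B is `CC[C:7](=[O:6])C(F)F`, which bears O6 and C7. In partner A, C8 carries a chlorine atom and is drawn triple-bonded to N9; N9 bears a formal positive charge and is joined to O1, which bears a formal negative charge. In partner B, C7 is the carbonyl carbon, with O6 as its oxygen, and it carries an ethyl group and a difluoromethyl group. The step drawn here, read from left to right, is a 1,3-dipolar cycloaddition of a nitrile oxide to a carbonyl group.

What has to happen? Two bonds form, C8-O6 and O1-C7, and they close a five-membered ring of C7, O1, N9, C8 and O6. The chlorine atom stays on C8, and the ethyl and difluoromethyl groups stay on C7. O6-C7 drops to a single bond, and C8-N9 is drawn triple on the left and double on the right. None of this tells us what the transition state looks like, so the questions have to be put one at a time.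

How long are the new bonds at that point? The optimised structure has C8-O6 at 2.00 Å and O1-C7 at 2.14 Å at the transition state. For comparison, the ring in the product has a C8-O6 distance of 1.35 Å at the product end of the path and an O1-C7 distance of 1.43 Å. These distances join different pairs of atoms, so a second measure is needed. The bond orders are of Wiberg's kind, in the IAO basis and the charges are IAO charges, at B3LYP-D3(BJ)/def2-SVP. What do the bond orders say? The calculation finds a C8-O6 bond order of 0.27 at the transition state and an O1-C7 bond order of 0.27. How far has each new bond come? C8-O6 stands at 26% of its change in bond order, and O1-C7 stands at 28% of its change in bond order. O1-C7 and C8-O6 are about equally far along at the transition state.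

What has become of the bonds already present in the partners? The same structure shows an O6-C7 bond order of 1.57 at the transition state, a C8-N9 bond order of 2.10 and an O1-N9 bond order of 1.32. Where, then, does this point lie between the two ends? This is an early transition state, and the path has a single stage.

Which partner gives up charge? The frontier orbitals are one place to look: the gap from the HOMO of partner B to the LUMO of partner A at B3LYP-D3(BJ)/def2-SVP, 7.0 eV, is larger than the gap from the HOMO of partner A to the LUMO of partner B at B3LYP-D3(BJ)/def2-SVP, 5.8 eV. Orbital energies of separate partners are still an indirect test, so the charges need checking as well. In the optimised structure, partner A has given up 0.07 e of charge at the transition state, and partner B has taken up 0.07 e of charge at the transition state.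

Only now comes the question of cost. Unless something else is named, barriers are counted from the complex of the two partners and given in electronic energy, in the gas phase, at ωB97M-V/def2-TZVP//B3LYP-D3(BJ)/def2-SVP. How high is the climb? The calculation gives a 13.5 kcal/mol barrier above the complex of the two partners, in electronic energy at ωB97M-V/def2-TZVP//B3LYP-D3(BJ)/def2-SVP in the gas phase. And where does the step end? Its end point lies at a reaction energy of -43.4 kcal/mol between the minima at the two ends of the path, in electronic energy at ωB97M-V/def2-TZVP//B3LYP-D3(BJ)/def2-SVP in the gas phase.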